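What sits on the reacting atoms in `Fc1ccc([N+:11]#[C-:5])cc1.CO[c:9]1[n:6][n:2][c:8](OC)[n:3][n:7]1>>CO[C@@:9]12/[C:5](=[N:11]\c3ccc(F)cc3)[C@@:8](OC)([N:2]=[N:6]1)[N:3]=[N:7]2`? Start with what the drawing alone can vouch for. C5 is the terminal carbon of the isocyanide, and its one neighbour is N11, which carries a para-fluorophenyl ring. In the six-membered tetrazine ring, C8 and C9 stand opposite each other, and each bears a methoxy group. C9 has N6 and N7 as its ring neighbours, while C8 has N2 and N3.

The step drawn here, read from left to right, is a [4+1] cycloaddition of an isocyanide to a 1,2,4,5-tetrazine.

What has to change? C5-C9 and C5-C8 form, so one carbon comes to bridge the two ring carbons that bear the methoxy groups. C9-N6, C9-N7, C8-N2 and N3-C8 drop to single bonds, and C5-N11 drops from a triple to a double bond. N2-N6 and N7-N3 rise to double bonds.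

Do these drawings say how hard the step is? They name bonds and give no height. Three things still have to be known: how high the saddle point stands, what separates the two sides, and how much each number depends on the level chosen.

The saddle point and the minima on both sides were optimised at B3LYP-D3(BJ)/def2-SVP in the gas phase, and every other level here is a single point on those geometries. Unless something else is named, an energy here is an electronic energy at B3LYP-D3(BJ)/def2-SVP in the gas phase and a barrier is counted from the separated molecules.

So how high is the saddle point at the level of its own geometry? The calculation arrives at a 17.9 kcal/mol barrier at B3LYP-D3(BJ)/def2-SVP in the gas phase, in electronic energy, above the separated molecules. The two sides are separated by a 3.1 kcal/mol reaction energy at B3LYP-D3(BJ)/def2-SVP in the gas phase, in electronic energy, between the separate, relaxed molecules of the two sides.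

A sceptic asks next what rests on the basis set. What does a change of basis set alone bring, on the same geometries? That single point yields a 21.4 kcal/mol barrier at B3LYP-D3(BJ)/def2-TZVP//B3LYP-D3(BJ)/def2-SVP in the gas phase, in electronic energy, above the separated molecules. For the two sides it delivers an 8.4 kcal/mol reaction energy at B3LYP-D3(BJ)/def2-TZVP//B3LYP-D3(BJ)/def2-SVP in the gas phase, in electronic energy, between the separate, relaxed molecules of the two sides. Going from B3LYP-D3(BJ)/def2-SVP to B3LYP-D3(BJ)/def2-TZVP//B3LYP-D3(BJ)/def2-SVP, in electronic energy in the gas phase, raises the barrier, counted from the separated molecules, by 3.5 kcal/mol.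

And what comes of a change of functional on that same basis set? This single point yields a 22.5 kcal/mol barrier at M06-2X/def2-TZVP//B3LYP-D3(BJ)/def2-SVP in the gas phase, in electronic energy, above the separated molecules. For the two sides it delivers an 8.1 kcal/mol reaction energy at M06-2X/def2-TZVP//B3LYP-D3(BJ)/def2-SVP in the gas phase, in electronic energy, between the separate, relaxed molecules of the two sides. Going from B3LYP-D3(BJ)/def2-SVP to M06-2X/def2-TZVP//B3LYP-D3(BJ)/def2-SVP, in electronic energy in the gas phase, raises the barrier, counted from the separated molecules, by 4.6 kcal/mol.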